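Start with the nitrone, `C=CC[N+:9](=[CH2:6])[O-:7]`: N9 carries the allyl group and a formal plus charge, O7 sits on N9 with a formal minus charge, and C6 is a methylene end, double-bonded to N9, with two hydrogens on it. The allyl group touches N9 through its own methylene carbon, and its double bond stays out of the bonds that change. The other molecule is bromoacetylene, `[CH:8]#[C:5]Br`: C5 carries the bromine, C8 carries the one hydrogen, and a triple bond joins them.

C6 and O7 are the two ends that bond to the alkyne, one to each alkyne carbon. The alkyne ends differ, and there are two ways to do this. One is the substituted carbon at oxygen path, `C=CC[N+:9](=[CH2:6])[O-:7].Br[C:5]#[CH:8]>>C=CC[N:9]1[CH2:6][CH:8]=[C:5](Br)[O:7]1`: C6-C8 forms, O7-C5 forms, and bromine ends up on the ring carbon bonded to O7. The other is the substituted carbon at carbon path, `C=CC[N+:9](=[CH2:6])[O-:7].Br[C:5]#[CH:8]>>C=CC[N:9]1[CH2:6][C:5](Br)=[CH:8][O:7]1`: C6-C5 forms, O7-C8 forms, and bromine ends up on the ring carbon bonded to C6. On both, C6-N9 drops to a single bond and C5-C8 drops to a double bond. Each product holds a ring of five atoms: N9, C6, the two former alkyne carbons and O7. The transition state on each path is likewise a ring of five reacting atoms.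

From the structures alone, the forecaster reasoned that O7 would be the end of the nitrone acting as nucleophile and C6 the end acting as electrophile. It reasoned that bromine would make C5 the polarized carbon of the alkyne and push lone-pair density toward C8. The forecaster expected the vacant alkyne orbital to have its larger lobe on C5 and the filled one to have its larger lobe on C8. It argued that the better orbital match would put O7 on C5 and C6 on C8. The forecaster thought that bromine and the ring oxygen on one carbon would gain stabilization from oxygen lone pairs feeding into the carbon-bromine antibond, and that part of this would already be felt in the forming transition structure. It expected the other pairing, bromine beside C6, to be the less favourable match of charges. The forecaster expected that the substituted carbon at oxygen path would have the lower barrier.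

Energies are given in electronic energy at ωB97M-V/def2-TZVP//B3LYP-D3(BJ)/def2-SVP in the gas phase, unless something else is named, and a barrier is counted from the separated molecules. For the two barriers, the blind forecast that the substituted carbon at oxygen path would have the lower barrier does not hold: the barrier in electronic energy above the separated molecules at ωB97M-V/def2-TZVP//B3LYP-D3(BJ)/def2-SVP in the gas phase on the substituted carbon at carbon path, 12.2 kcal/mol, and that on the substituted carbon at oxygen path, 11.3 kcal/mol, are about the same. Put as a gap, the barrier in electronic energy above the separated molecules at ωB97M-V/def2-TZVP//B3LYP-D3(BJ)/def2-SVP in the gas phase of the substituted carbon at oxygen path and that of the substituted carbon at carbon path lie 0.9 kcal/mol apart, which counts as about the same. The substituted carbon at oxygen path and the substituted carbon at carbon path lie too close to name a winner.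

Next, the transition states themselves. Here bond orders are Wiberg bond orders in the IAO basis and charges are IAO charges, at B3LYP-D3(BJ)/def2-SVP. The transition state is early in both paths. The two paths are about the same in the mean share of their change in bond order that the two forming bonds have made, the charge on C6, the charge on O7 and the synchronicity, all at the transition state.

Where the two saddle points part is on the alkyne carbons. The carbon meeting C6 is C8 with a charge of -0.28 e at the transition state of the substituted carbon at oxygen path, and the carbon meeting O7 is C5 with a charge of -0.13 e. With the pairing swapped, the carbon meeting C6 is C5 with a charge of -0.21 e at the transition state of the substituted carbon at carbon path, and the carbon meeting O7 is C8 with a charge of -0.17 e.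

For the products, with bromine next to O7 in one ring and next to C6 in the other, the reaction energy in electronic energy between the separate, relaxed molecules of the two sides at ωB97M-V/def2-TZVP//B3LYP-D3(BJ)/def2-SVP in the gas phase on the substituted carbon at carbon path, -55.5 kcal/mol, and that on the substituted carbon at oxygen path, -56.3 kcal/mol, are about the same. One final look at the barriers: the barrier in electronic energy above the separated molecules at B3LYP-D3(BJ)/def2-SVP in the gas phase on the substituted carbon at carbon path, 7.2 kcal/mol, and that on the substituted carbon at oxygen path, 7.1 kcal/mol, are about the same.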